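What can be read off the drawings before anything is computed? The diene `CC(=O)O/[CH:4]=[CH:2]/[CH:3]=[CH2:7]` has four carbons in a row: C4, C2, C3 and C7. C4 bears the oxygen of the ester group, and C7 is a methylene end. The alkene `N#C[CH:9]=[CH2:5]` has two carbons. C9 bears the cyano group, and C5 is a methylene end. So the substituted end of the diene can meet either end of the alkene.

Which bonds have to change? Two bonds form in each path, and the question is which two. In the ortho pairing, C7-C5 and C4-C9 form, as in `CC(=O)O/[CH:4]=[CH:2]/[CH:3]=[CH2:7].N#C[CH:9]=[CH2:5]>>CC(=O)O[C@@H:4]1[CH:2]=[CH:3][CH2:7][CH2:5][C@@H:9]1C#N`. In the meta pairing, C7-C9 and C4-C5 form, as in `CC(=O)O/[CH:4]=[CH:2]/[CH:3]=[CH2:7].N#C[CH:9]=[CH2:5]>>CC(=O)O[C@@H:4]1[CH:2]=[CH:3][CH2:7][C@H:9](C#N)[CH2:5]1`. In both pairings C3-C2 rises to a double bond, while C7-C3 and C2-C4 drop to single bonds. C5-C9 drops to a single bond as well. The reacting atoms form a ring of six atoms at the transition state of all four paths. Each pairing then goes by two names, endo and exo, with the same bonds. The ortho pairing leads to `CC(=O)O[C@@H]1C=CCC[C@@H]1C#N` by the endo path and `CC(=O)O[C@@H]1C=CCC[C@H]1C#N` by the exo path. The meta pairing leads to `CC(=O)O[C@@H]1C=CC[C@H](C#N)C1` by the endo path and `CC(=O)O[C@H]1C=CC[C@H](C#N)C1` by the exo path.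

What would one expect from these structures alone? The forecaster reasoned that the ester oxygen would feed electron density most strongly into C7. It reasoned that the cyano group would leave C5 as the most electrophilic carbon. The forecaster expected that a bond between C7 and C5 would give the best matched orbital interaction. It judged that the meta pairing would set the largest coefficients apart, and that both meta paths would lie above both ortho paths. It thought that the cyano group would give the endo arrangement a small attraction, and that endo would lie below exo in each pair. The forecaster expected that the barriers would rise from the endo ortho path through the exo ortho path and the endo meta path to the exo meta path.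

Energies are given in electronic energy at ωB97M-V/def2-TZVP//B3LYP-D3(BJ)/def2-SVP in the gas phase, unless something else is named, and a barrier is counted from the separated molecules. As to the four barriers, the blind forecast that the barriers would rise in the order the endo ortho path, the exo ortho path, the endo meta path and the exo meta path does not hold: in rising order of the barrier in electronic energy above the separated molecules at ωB97M-V/def2-TZVP//B3LYP-D3(BJ)/def2-SVP in the gas phase: the endo ortho path, 16.0 kcal/mol; the endo meta path, 17.9 kcal/mol, and the exo meta path, 18.5 kcal/mol, about the same; the exo ortho path, 19.6 kcal/mol.

What separates the two endo paths, which differ in their pairing? The endo ortho path is favoured over the endo meta path, of the paths computed. In the calculation, the barrier in electronic energy above the separated molecules at ωB97M-V/def2-TZVP//B3LYP-D3(BJ)/def2-SVP in the gas phase of the endo ortho path lies 1.9 kcal/mol below that of the endo meta path. And the two names of the ortho pairing? Here the barrier in electronic energy above the separated molecules at ωB97M-V/def2-TZVP//B3LYP-D3(BJ)/def2-SVP in the gas phase of the exo ortho path lies 3.6 kcal/mol above that of the endo ortho path. How wide is the whole field? The four barriers span a range of 3.6 kcal/mol between the lowest and the highest value of the barrier in electronic energy above the separated molecules at ωB97M-V/def2-TZVP//B3LYP-D3(BJ)/def2-SVP in the gas phase in the series.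

How far have the new bonds come at each saddle point? The bond orders are of Wiberg's kind, in the IAO basis and the charges are IAO charges, at B3LYP-D3(BJ)/def2-SVP. The transition state is early in all four paths. Take the ortho pairing: C4-C9 at the transition state of the endo ortho path, 2.53 Å, is longer than C7-C5, 2.07 Å. From these two distances, at the transition state of the endo ortho path, C7-C5 is further along than C4-C9. The exo name of that pairing has the same two bonds, and there C7-C5 at the transition state of the exo ortho path, 2.10 Å, is shorter than C4-C9, 2.47 Å. The meta pairing forms the other two bonds, and the same question goes to them: C7-C9 at the transition state of the endo meta path, 2.33 Å, is longer than C4-C5, 2.16 Å. In the exo form, C4-C5 at the transition state of the exo meta path, 2.15 Å, is shorter than C7-C9, 2.35 Å.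

What charge do the two alkene carbons carry? The computed structure has C5 with a charge of -0.23 e at the transition state of the endo ortho path and C9 with a charge of -0.22 e. With the meta pairing, the same two atoms appear as C5 with a charge of -0.27 e at the transition state of the endo meta path and C9 with a charge of -0.18 e.

How much do the barrier numbers depend on the method? The calculation also has a barrier on the endo ortho path of 8.8 kcal/mol in electronic energy above the separated molecules at B3LYP-D3(BJ)/def2-SVP in the gas phase, set beside a barrier on the endo meta path of 12.0 kcal/mol in electronic energy above the separated molecules at B3LYP-D3(BJ)/def2-SVP in the gas phase.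

What remains is the energy of the four products against the starting molecules. The calculation ranks them, in rising order of the reaction energy in electronic energy between the separate, relaxed molecules of the two sides at ωB97M-V/def2-TZVP//B3LYP-D3(BJ)/def2-SVP in the gas phase: the exo meta path, -48.3 kcal/mol, and the endo ortho path, -48.0 kcal/mol, and the endo meta path, -47.6 kcal/mol, and the exo ortho path, -47.5 kcal/mol, about the same.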